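The oxazol-2-yl member is drawn as `C/[CH:8]=[N+:4](/C)[O-:6].c1coc(C[C:7]#[CH:5])n1>>C[C@H:8]1[N:4](C)[O:6][CH:5]=[C:7]1Cc1ncco1`, and the trifluoromethoxy member as `C/[CH:8]=[N+:4](/C)[O-:6].FC(F)(F)OC[C:7]#[CH:5]>>C[C@H:8]1[N:4](C)[O:6][CH:5]=[C:7]1COC(F)(F)F`.

As drawn, from left to right, either reaction is a 1,3-dipolar cycloaddition of a nitrone to an alkyne.

A single group separates the two structures: the oxazol-2-yl member has an oxazol-2-yl ring where the trifluoromethoxy member has a trifluoromethoxy group, and everything else in the drawings is identical. One partner in both is a nitrone: C8 carries a methyl group and one hydrogen and is double-bonded to N4, and N4, formally positive, carries a methyl group and the formally negative O6. The other partner in both is a terminal alkyne, with C5 bearing the hydrogen and C7 bearing a methylene carbon. The changed group hangs on that methylene and stands on no reacting atom. One carbon lies between the group and C7, an atom that gains a bond. In each reaction two bonds form, C8-C7 and O6-C5, and none breaks as drawn. C8-N4 drops to a single bond, and C7-C5, triple in the alkyne, is a double bond in the product. Each product is a five-membered ring running C8, N4, O6, C5, C7, with methyl groups on C8 and N4, and with the methylene and its group on C7.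

The level B3LYP-D3(BJ)/def2-SVP and the gas phase apply to every barrier here; for either member a barrier is the height above the separated molecules; at 1.0 kcal/mol or less a gap counts as too close to call; both kinds of energy rest on the geometries computed at B3LYP-D3(BJ)/def2-SVP, and the harmonic frequencies are computed there too; 298.15 K and 1 atm, ideal gas, are the conditions of the free energies; the free energy, unlike the electronic energy, counts that two separate molecules give up free motion to reach one saddle point.

The oxazol-2-yl member's barrier stands at 7.7 kcal/mol and the trifluoromethoxy member's at 4.9 kcal/mol in electronic energy: the trifluoromethoxy member has the lower barrier, by 2.8 kcal/mol.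

In free energy the calculation gives 22.2 kcal/mol for the oxazol-2-yl member and 19.6 kcal/mol for the trifluoromethoxy member: the two lie 2.6 kcal/mol apart, and the trifluoromethoxy member has the lower barrier.

The oxazol-2-yl member's barrier moves by +14.5 kcal/mol from electronic energy to free energy, the trifluoromethoxy member's by +14.7 kcal/mol; the gap between the two, counted as the trifluoromethoxy member's barrier less the oxazol-2-yl member's, changes from -2.8 kcal/mol to -2.6 kcal/mol, by 0.2 kcal/mol.

With 332 pairs of 337 reactions of this class counted, by size, the median move is 13.5 kcal/mol for a barrier and 0.4 kcal/mol for a gap, and eight gaps of ten move by 0.9 kcal/mol or less; among the 222 pairs with a called gap in electronic energy the order is the same in free energy for 196, the other way round for none and too close to call for 26; this pair is one of those counted.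

For a further pair of this class, the gap in free energy is usually found within 0.9 kcal/mol of the gap in electronic energy; against a gap's 0.4 kcal/mol, a barrier's own median move is 13.5 kcal/mol: twice as much or more; what is counted is what the change of the kind of energy does to a pair's gap, not the error of the harmonic treatment.

This pair's own move of the gap, 0.2 kcal/mol, lies within the 0.9 kcal/mol that covers eight cases of ten; the trifluoromethoxy member has the lower barrier in electronic energy and in free energy alike: the order holds.

How often such an estimate holds was counted on some computed cases of the class; for further cases it may hold less often.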